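`COC[C@@H:4]([C:9](C)=[O:5])[SiH:6](C)C`

Start with what the drawing itself will vouch for. C4 bears a hydrogen, a methoxymethyl group and the silicon Si6, which in turn carries a hydrogen and two methyl groups. Next to C4 stands C9, with a methyl group and the carbonyl oxygen O5. Drawn in full, the reaction is `COC[C@@H:4]([C:9](C)=[O:5])[SiH:6](C)C>>COC/[CH:4]=[C:9](\C)[O:5][SiH:6](C)C`. As drawn, from left to right, this step is a 1,3-shift of a silyl group from carbon to oxygen.

Which bonds must change? Si6-O5 forms and Si6-C4 breaks, while C4-C9 rises to a double bond and C9-O5 drops to a single bond.

What might one dare to say from that alone? The forecaster reasoned that silicon would accept a further ligand readily. It expected O5 to begin bonding to Si6 before Si6-C4 had loosened much. The forecaster pictured silicon as five-coordinate on the way across. The forecaster expected a single stage with no hidden intermediate. The forecaster argued that trading the silicon-carbon bond for a stronger silicon-oxygen bond should make the step exothermic. It concluded that such a concerted step should have a central transition state. The forecaster thought that breaking a silicon-carbon bond thermally would be costly, and that the cyclic arrangement would cost more still.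

Now to what the calculation will vouch for. What follows is electronic energy at B3LYP-D3(BJ)/def2-SVP in the gas phase wherever nothing else is named, with each barrier counted from the minimum at the reactant end of the path. The bond orders are of Wiberg's kind, in the IAO basis.

Near the start of the stretch, how far is O5 from Si6, and how much order does Si6-C4 carry? 2% into the stretch of the path in which the bonds change, the electronic energy at B3LYP-D3(BJ)/def2-SVP in the gas phase stands at 9.1 kcal/mol above the minimum at the reactant end of the path; Si6-O5 is 2.51 Å long (bond order 0.08), Si6-C4 is 1.97 Å long (0.79).

Further on, is Si6 bound to O5 or to C4? 50% into that stretch the energy stands at 29.2 kcal/mol; Si6-O5 is 2.01 Å long (bond order 0.37), Si6-C4 is 2.21 Å long (0.47). At 50% of that stretch the path is not yet at its end: the energy there lies 37.7 kcal/mol above the minimum at the product end of the path. The step has a reaction energy in electronic energy between the minima at the two ends of the path at B3LYP-D3(BJ)/def2-SVP in the gas phase that comes to -8.5 kcal/mol.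

Where does the transition state lie? The transition state lies at 56% of the stretch of the path in which the bonds change. As for the position of that saddle point, the blind forecast that the transition state would be central holds: judged by how far the bond changes have come at the transition state, 55% on average (under 40% early, over 60% late), the transition state is central; the per cent of the stretch says where it lies on the way, which is another measure.

How high does it stand? The calculation returns a 27.1 kcal/mol barrier in electronic energy above the minimum at the reactant end of the path at ωB97M-V/def2-TZVP//B3LYP-D3(BJ)/def2-SVP in the gas phase. The path itself carries a 29.7 kcal/mol barrier in electronic energy above the minimum at the reactant end of the path at B3LYP-D3(BJ)/def2-SVP in the gas phase. The blind forecast of 30.0 kcal/mol for the barrier in electronic energy above the minimum at the reactant end of the path at B3LYP-D3(BJ)/def2-SVP in the gas phase came out 0.3 kcal/mol too high, which counts as a hit.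

At what point on the path do the two bonds at Si6 reach the middle of their change? Si6-O5 reaches half of its change at 52% of the stretch of the path in which the bonds change, and Si6-C4 reaches half of its change at 54% of that stretch. The blind forecast that Si6-O5 would change before Si6-C4 along the path stays open: the calculation does not settle it.

And the shape of the path? The forecast that the path would run in one stage holds: along the path the bonds change in one stage.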